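Bonds to make and break, reaction as drawn: `COC(=O)C[C:2]1=[CH:1][C@H:4](C)[O:3][C:8](=O)[CH2:6]1>>COC(=O)C[C:2](/[CH:1]=[CH:4]\C)=[CH2:6].O=[C:8]=[O:3]`. Two bonds break, C6-C8 and C4-O3. C6-C2 rises to a double bond, C1-C4 rises to a double bond, and O3-C8 rises to a double bond. C2-C1 drops to a single bond.

Now the reactant, `COC(=O)C[C:2]1=[CH:1][C@H:4](C)[O:3][C:8](=O)[CH2:6]1`. It is a six-membered ring of five carbons and one oxygen, O3. C8 is the ester carbon of the ring: it bears a carbonyl oxygen outside the ring and is bonded to O3 and to the methylene carbon C6. C4 bears the methyl group and one hydrogen, and it is bonded to O3 and C1. C2 and C1 share the ring double bond, and C2 also bears the side chain, a methylene carbon joined to the methyl ester group.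

As bookkeeping, three electron pairs shift round the ring. The C6-C8 pair moves into C6-C2, the C2-C1 pair moves into C1-C4, and the C4-O3 pair moves into O3-C8. Two molecules leave this step. One is `O=[C:8]=[O:3]`, made up of C8, O3 and the old carbonyl oxygen. The other is the open chain `[CH2:6]=[C:2](/[CH:1]=[CH:4]\C)CC(=O)OC`, a diene. In it C2 bears the terminal methylene carbon C6, the side chain and C1. C2 and the methyl group stand cis across C1-C4 as drawn. C4 is a stereocentre in the reactant and none in the diene.

What does it take to reach the saddle point of this step?

Energies are electronic, at B3LYP-D3(BJ)/def2-SVP; the barrier is counted from the minimum at the reactant end of the path; each number in a solvent rests on single points at the gas-phase geometries and is set against the gas phase; 0.5 kcal/mol or less counts as about the same. For this step the calculation finds a barrier of 39.7 kcal/mol in the gas phase. That saddle point joins the cyclic ester on one side to the open diene and carbon dioxide on the other. Acetonitrile lowers the barrier by 1.8 kcal/mol in the conductor-like model and lowers it by 1.5 kcal/mol in SMD. Toluene lowers the barrier by 0.8 kcal/mol in the conductor-like model and lowers it by 0.3 kcal/mol in SMD: the second counts as about the same as in the gas phase. Acetonitrile leaves the barrier 1.0 kcal/mol below where toluene leaves it, both in the conductor-like model. Charges are IAO charges. The labelled atoms are the ring atoms of the reactant as drawn, C1, C2, C4, O3, C8 and C6, and at them C6-C8 and C4-O3 break, C6-C2, C1-C4 and O3-C8 rise to double bonds, and C2-C1 drops to a single bond. At the transition state the labelled atoms bear 0.21 e more charge, signs aside, than at the reactant end of the path. Of every 100 steps computed alike whose labelled atoms bear over 0.10 e more charge, signs aside, at the transition state, acetonitrile in the conductor-like model lowers the barrier in 64, leaves it about the same in 20 and raises it in 16: this step is one of the 64 with the lower barrier; in SMD acetonitrile lowers this step's barrier. With the geometries unchanged, a better level, ωB97M-V/def2-TZVP, gives this step a gas-phase barrier of 46.9 kcal/mol.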